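What happens when this chlorinated nitrile oxide meets the cyanomethyl ester of acrylic acid, and how far does the barrier of that step differ from one calculation to the next?

Let us begin with what the drawings tell us about the atoms around the reacting sites. In `Cl[C:7]#[N+:4][O-:8]` the chain is short: C7 carries a chlorine and is joined by a triple bond to N4, and N4 carries O8. Formal charges are drawn on two of these atoms, plus on N4 and minus on O8. In `N#CCOC(=O)[CH:5]=[CH2:6]` a double bond joins C5 and C6. C5 carries one hydrogen and the ester group, whose single-bonded oxygen bears a methylene with a cyano group on it. C6 is a plain methylene end with two hydrogens.

Now put the two sides next to each other: `Cl[C:7]#[N+:4][O-:8].N#CCOC(=O)[CH:5]=[CH2:6]>>N#CCOC(=O)[C@@H:5]1[C:7](Cl)=[N:4][O:8][CH2:6]1`. On the right of the arrow C7 is bonded to C5 and O8 is bonded to C6, so two bonds form: C7-C5 and O8-C6. The chlorine stays on C7, and the ester group stays on C5, so the carbon bearing the chlorine ends up next to the carbon bearing the ester group. O8 ends up on the methylene end. The product holds a five-membered ring of C5, C7, N4, O8 and C6, and C5 is a stereocentre as drawn. No atom leaves: every atom of the two partners is found in the product, and the cyano group comes through untouched.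

Between the two sides the calculation locates a saddle point at which the reacting atoms form a ring of five atoms, and the ester carbonyl group is s-cis to the reacting double bond beside it. Next comes the energy of reaching it.

Each number in a solvent rests on single points at the gas-phase geometries, in electronic energy at B3LYP-D3(BJ)/def2-SVP, and is set against the gas phase; the barrier is counted from the complex of the two partners; up to 0.5 kcal/mol counts as about the same.

For this saddle point the calculation gives a barrier of 9.6 kcal/mol in the gas phase.

In the conductor-like model acetonitrile lowers the barrier by 0.5 kcal/mol and toluene lowers it by 0.3 kcal/mol: both count as about the same as in the gas phase.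

In SMD acetonitrile lowers the barrier by 1.1 kcal/mol and toluene lowers it by 0.6 kcal/mol.

For acetonitrile SMD leaves the barrier 0.6 kcal/mol below the conductor-like model's, the larger of the two gaps between the models.

By charge is meant the IAO charge.

The labelled atoms are C7, N4 and O8 of the chlorinated partner and C5 and C6 of the alkene, and at them C7-C5 and O8-C6 form, C7-N4 drops to a double bond and C5-C6 drops to a single bond.

Signs aside, the labelled atoms bear 0.21 e less charge at the transition state than at the reactant end of the path.

Of every 100 steps computed alike whose labelled atoms bear over 0.10 e less charge, signs aside, at the transition state, acetonitrile in the conductor-like model lowers the barrier in 31, leaves it about the same in 36 and raises it in 33: this step is one of the 36 with about the same barrier; in SMD acetonitrile lowers this step's barrier.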